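The ring of atoms in which the bonds change belongs to the saddle point of `[H]/N=C1\C[C:7](=O)[O:9][CH:8]1C>>[H]/N=C(\C[CH:7]=O)[C:8](C)=[O:9]`: there the reacting atoms C7, O9, C8 and H8 form a ring of four atoms. This step is classed by the bonds that change in it: a carbon-hydrogen bond forms, a carbon-hydrogen bond breaks, a carbon-oxygen bond breaks and a carbon-oxygen single bond becomes a double bond; the other members are steps that start from one molecule, taken from two public data sets and computed anew, that share this pattern. The class takes in which changing bonds share an atom and leaves out all else in a structure; in size the members go up to 9 non-hydrogen atoms.

The reactant is a five-membered lactone in which O9 links the carbonyl carbon C7 to C8. Beside O9, C7 bears the carbonyl oxygen and a methylene group. That methylene group leads to the imine carbon, whose nitrogen bears one hydrogen and which closes the ring at C8. C8 also bears H8 and a methyl group. In the step, C8-H8 breaks and C7-H8 forms, so H8 passes from one neighbour of O9 to the other. C7-O9 breaks, which opens the ring, and C8-O9 rises to a double bond. The product is an open chain with two new carbonyl functions: C7 is an aldehyde carbon bearing the former H8, and C8 is a ketone carbon with O9 as its oxygen.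

The two barriers are taken from the minimum at the reactant end of the path; one level serves throughout, B3LYP-D3(BJ)/def2-SVP in the gas phase, for geometries and harmonic frequencies too; in this class one molecule passes through the saddle point. To the electronic barrier is added the change in zero-point energy, the energy that a molecule's vibrations keep even at absolute zero. The electronic barrier of this step, 80.6 kcal/mol, becomes 75.5 kcal/mol with zero-point energy: the correction amounts to -5.1 kcal/mol. Four in five of 63 counted steps of the class show a correction from -5.5 kcal/mol to -3.4 kcal/mol, median -4.3 kcal/mol; this step's correction lies inside that range. On a further step of the class take 4.3 kcal/mol off the electronic barrier and keep a margin of 1.2 kcal/mol: that held in at least four of five counted steps. What the median correction gives here, 76.3 kcal/mol, misses the computed 75.5 kcal/mol by 0.8 kcal/mol: inside the margin.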